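`C[N+:8](=[CH2:9])[CH-:1][C:10]1=[C:6]([CH3:5])CCC1`

At the nitrogen N8 of the starting structure sit three groups: a methyl group, the methylene end C9, bound to N8 by a double bond, and the carbon C1. N8 bears the formal positive charge and C1, next to it, the formal negative charge. C1 carries one hydrogen and is joined to C10, a member of a five-membered ring of carbon atoms. Within that ring C10 is double-bonded to C6, and C6 carries a methyl group, C5, whose hydrogens include H5. The other three ring carbons are methylene groups. The chain of atoms that links the two reacting carbons runs from C5 through C6, C10, C1 and N8 to C9. The reaction as drawn is `C[N+:8](=[CH2:9])[CH-:1][C:10]1=[C:6]([CH3:5])CCC1>>C[N:8]([CH3:9])/[CH:1]=[C:10]1/CCC[C:6]1=[CH2:5]`.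

As drawn, from left to right, this step is a [1,6] shift of hydrogen from a methyl group, cis to the dipole on the far carbon of the vinyl group, to the methylene end of a vinyl azomethine ylide, giving an N-methyl-1-aminodiene.

Reading the two sides against each other, H5 leaves C5 and goes to C9: H5-C5 breaks and H5-C9 forms. C9 becomes the carbon of a new methyl group on N8, and C5 becomes a methylene end on C6. N8-C9 drops to a single bond. C10-C1 rises to a double bond, C5-C6 rises to a double bond, and C6-C10 drops to a single bond. On the right, C1 keeps its one hydrogen, N8 carries two methyl groups and C1, and the structure has no formal charges.

Following H5 along the path takes energies and bond orders. Unless something else is named, barriers are counted from the minimum at the reactant end of the path and given in electronic energy, in the gas phase, at B3LYP-D3(BJ)/def2-SVP. The charges are IAO charges and the bond orders are of Wiberg's kind, in the IAO basis.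

Where does the transition state lie? The transition state comes at 47% of the stretch of the path in which the bonds change.

Is that transition state early or late? Early or late is judged here by the bond orders: on average the two forming and breaking bonds have come 38% of their way at the transition state (early under 40%, late over 60%), which makes it early; the place on the way, in per cent of the stretch, is a second measure.

How far is H5 from C5 and from C9 at that point? 47% into the stretch of the path in which the bonds change, the electronic energy at B3LYP-D3(BJ)/def2-SVP in the gas phase stands at 5.2 kcal/mol above the minimum at the reactant end of the path; H5-C9 is 1.51 Å long (bond order 0.37), H5-C5 is 1.30 Å long (0.57).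

How high is the barrier to the passage of H5 from C5 to C9? The climb comes out as a 5.2 kcal/mol barrier at B3LYP-D3(BJ)/def2-SVP in the gas phase, in electronic energy, above the minimum at the reactant end of the path. Beside it stands an 8.8 kcal/mol barrier at ωB97M-V/def2-TZVP//B3LYP-D3(BJ)/def2-SVP in the gas phase, in electronic energy, above the minimum at the reactant end of the path.

Where have H5-C9 and H5-C5 got to further along the stretch? 74% into the stretch of the path in which the bonds change, the electronic energy at B3LYP-D3(BJ)/def2-SVP in the gas phase stands at 8.1 kcal/mol below the minimum at the reactant end of the path; H5-C9 is 1.12 Å long (bond order 0.82), H5-C5 is 1.74 Å long (0.12). From the point at 74% of that stretch the energy has 11.7 kcal/mol yet to fall to the minimum at the product end of the path. The step has a reaction energy of -19.8 kcal/mol at B3LYP-D3(BJ)/def2-SVP in the gas phase, in electronic energy, between the minima at the two ends of the path.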